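In `CC(C)(C)[S@@:9](=O)[O:5][CH2:8][C:2]#[CH:4]>>CC(C)(C)[S@:9](=O)([CH:4]=[C:2]=[CH2:8])=[O:5]`, which bonds have to be made and broken, and what can I carry over to a further step of this kind?

Let us take it slowly: the bond C4-S9 has to be made, and the bond C8-O5 has to be broken. As drawn, from left to right, this step is a [2,3] rearrangement of a propargyl sulfinate to an allenyl sulfone.

Start with the left side. The reactant has a sulfur atom, S9, that carries a tert-butyl group, one doubly bonded oxygen, and O5 by a single bond. O5 links S9 to the methylene carbon C8, C8 is bonded to the alkyne carbon C2, and C2 is joined by a triple bond to C4, the terminal alkyne carbon with one hydrogen. These five atoms form an open chain, and the new bond joins its two ends.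

Now the right side. The product has S9 bonded to C4, to the tert-butyl group and to two doubly bonded oxygens, one of them O5. C4, C2 and C8 make up an allene: C4 bears the sulfur and one hydrogen, C2 stands between the other two and bears no hydrogen, and C8 is a terminal methylene. C2-C8 rises to a double bond, O5-S9 rises to a double bond, and C4-C2 drops from a triple to a double bond.

Electronic energies in the gas phase are used throughout; each reaction energy is taken between the reactant and the product, each at its lowest located minimum; one set of geometries, optimised at B3LYP-D3(BJ)/def2-SVP, serves both levels. This step's reaction energy reads -1.8 kcal/mol at B3LYP-D3(BJ)/def2-SVP and -16.3 kcal/mol at B3LYP-D3(BJ)/def2-TZVP: the reaction energy shifts by -14.5 kcal/mol. For this class (78 counted steps), the median shift is -14.3 kcal/mol and eight of ten fall between -15.3 kcal/mol and -13.1 kcal/mol; this step, one of those counted, lies inside that span. With a further step of this class in hand, the reaction energy at B3LYP-D3(BJ)/def2-TZVP is estimated as the one at B3LYP-D3(BJ)/def2-SVP less 14.3 kcal/mol, with a margin of 1.2 kcal/mol, that span's farthest reach from its median; the margin tells how well the one level can stand in for the other in this class, not how accurate either is. On this step: -1.8 kcal/mol less 14.3 kcal/mol gives -16.1 kcal/mol; the value computed at B3LYP-D3(BJ)/def2-TZVP is -16.3 kcal/mol, a gap of 0.2 kcal/mol, inside the margin.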